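The bonds to be made and broken stand in the reaction as drawn, `C/[N+:2]([O-:5])=[CH:8]/C#N.CCN(C)[C:4]#[N:1]>>CCN(C)[C:4]1=[N:1][C@H:8](C#N)[N:2](C)[O:5]1`: C8-N1 and O5-C4 are made, and no bond is broken outright. The step drawn here, read from left to right, is a 1,3-dipolar cycloaddition of a nitrone to a nitrile.

The nitrone holds the atoms O5, N2 and C8 in a row. N2 bears a methyl group and the formal positive charge; it is joined to O5, which bears the formal negative charge, and by a double bond to C8. C8 carries one hydrogen and a cyano group, and that cyano group stands unchanged in the product. In the nitrile, a triple bond joins C4 and N1. C4 also bears an amino nitrogen with one methyl and one ethyl group, and N1 is the terminal atom, with no substituent. The two molecules are joined end to end: C8 of the nitrone bonds to N1 of the nitrile, and O5 of the nitrone bonds to C4. At the saddle point the reacting atoms form a ring of five atoms. C8-N2 drops to a single bond, and N1-C4 drops to a double bond.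

The product is a five-membered ring of O5, N2, C8, N1 and C4, and it carries no formal charges. C8 is now a stereocentre as drawn, bearing hydrogen, the cyano group and the two ring nitrogens. C4 now bears O5, the amino group and its double bond to N1.

Counted from the separated molecules: electronic energies, gas phase, geometries from B3LYP-D3(BJ)/def2-SVP throughout. From B3LYP/def2-SVP to B3LYP-D3(BJ)/def2-SVP this step's barrier goes from 16.4 kcal/mol to 9.7 kcal/mol: by -6.7 kcal/mol. For that change the class's median is -6.6 kcal/mol over 36 steps computed alike; eight of ten lie between -7.4 kcal/mol and -5.7 kcal/mol; this step lies inside that span. For a next step of this class computed alike: add the class's median to the barrier at B3LYP/def2-SVP and allow for 0.9 kcal/mol: in eight of ten or more of these steps the sum lay that near the barrier at B3LYP-D3(BJ)/def2-SVP. On this step itself 16.4 kcal/mol with the median added gives 9.8 kcal/mol, 0.1 kcal/mol from the 9.7 kcal/mol at B3LYP-D3(BJ)/def2-SVP: within that allowance; taken as it is, the barrier at B3LYP/def2-SVP misses that at B3LYP-D3(BJ)/def2-SVP by 6.7 kcal/mol; this step is itself among the 36 steps counted.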